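Take a look at `O=[S:9]1(=O)[CH2:4][CH:2]=[CH:8][C@H:3]1Oc1ccccc1` and start with what is drawn. You see a five-membered ring that holds one sulfur atom and four carbons. S9 carries two oxygens. On one side of it sits C4, a methylene end with only hydrogens on it. On the other side sits C3, which bears one hydrogen and a phenoxy group. Between them lie C8 and C2, joined by the double bond of the ring.

What has to change? C4-S9 breaks and C3-S9 breaks, and the sulfur leaves with its two oxygens as sulfur dioxide. The four carbons stay behind as a chain. C4-C2 rises to a double bond, C8-C3 rises to a double bond, and C2-C8 drops to a single bond.

So where is the fork? The same bonds change on both paths, and the paths go by the name of their product. The new double bond C8-C3 can carry the phenoxy group in two ways. One path is `O=[S:9]1(=O)[CH2:4][CH:2]=[CH:8][C@H:3]1Oc1ccccc1>>O=[S:9]=O.c1ccc(O/[CH:3]=[CH:8]/[CH:2]=[CH2:4])cc1` and gives the E-alkene `C=C/C=C/Oc1ccccc1`. The other is `O=[S:9]1(=O)[CH2:4][CH:2]=[CH:8][C@H:3]1Oc1ccccc1>>O=[S:9]=O.c1ccc(O/[CH:3]=[CH:8]\[CH:2]=[CH2:4])cc1` and gives the Z-alkene `C=C/C=C\Oc1ccccc1`.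

What would you guess from the drawing alone? The forecaster reasoned that C3 would have to rotate as the ring opened, and that the sense of this rotation would decide between the two alkenes. On the E-alkene path the phenoxy group would swing outward into open space. On the Z-alkene path it would swing inward, toward the C4 hydrogens and the departing sulfur dioxide. The forecaster argued that this inward motion would be penalised twice, by the size of the group and by its oxygen lone pair pressing toward the breaking bonds. The forecaster expected that the E-alkene path would have the lower barrier. It reasoned that the gap would stay limited, since the rotation would be only partly complete at the transition state.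

The level is ωB97M-V/def2-TZVP//B3LYP-D3(BJ)/def2-SVP in the gas phase and the energies are given in electronic energy, unless something else is named; a barrier is counted from the reactant at its lowest located minimum. So how high are the two barriers in the calculation? The blind forecast that the E-alkene path would have the lower barrier holds: the barrier in electronic energy above the reactant at its lowest located minimum at ωB97M-V/def2-TZVP//B3LYP-D3(BJ)/def2-SVP in the gas phase on the Z-alkene path, 29.9 kcal/mol, is higher than that on the E-alkene path, 26.3 kcal/mol. As to the size of the gap, the blind forecast of 3.0 kcal/mol for the gap by which the E-alkene path would lie below the other, both barriers taken in electronic energy above the reactant at its lowest located minimum at ωB97M-V/def2-TZVP//B3LYP-D3(BJ)/def2-SVP in the gas phase, came out 0.6 kcal/mol too small, which counts as a hit. In the calculation, the barrier in electronic energy above the reactant at its lowest located minimum at ωB97M-V/def2-TZVP//B3LYP-D3(BJ)/def2-SVP in the gas phase of the Z-alkene path lies 3.6 kcal/mol above that of the E-alkene path. The E-alkene path is favoured over the Z-alkene path, of the paths computed.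

What do the two transition states look like? You need two lengths on each path and a measure of how far the bonds have come, and by bond order is meant the Wiberg bond order in the IAO basis, at B3LYP-D3(BJ)/def2-SVP. Follow the E-alkene path to its saddle point first. The optimised structure has C4-S9 at 2.07 Å and C3-S9 at 2.49 Å at the E-alkene transition state, with a synchronicity of 0.71 at the E-alkene transition state. Here the two breaking bonds have made 48% of their change in bond order on average at the E-alkene transition state. Which of the two bonds has moved on there? At the E-alkene transition state, C4-S9 is less advanced than C3-S9.

Now the Z-alkene path. Its saddle point has C4-S9 at 2.11 Å and C3-S9 at 2.45 Å at the Z-alkene transition state, with a synchronicity of 0.77 at the Z-alkene transition state. Here the two breaking bonds have made 47% of their change in bond order on average at the Z-alkene transition state. And where on the path do the saddle points stand? The transition state is central in both paths.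

Now set the two structures side by side, one question at a time. Start with the bond to the methylene end: C4-S9 at the E-alkene transition state, 2.07 Å, is shorter than that bond at the Z-alkene transition state, 2.11 Å. Next comes the bond to the carbon with the phenoxy group: C3-S9 at the E-alkene transition state, 2.49 Å, is longer than that bond at the Z-alkene transition state, 2.45 Å. How far have the bonds come on each path? The mean share of their change in bond order that the two breaking bonds have made at the E-alkene transition state, 48%, and that at the Z-alkene transition state, 47%, are about the same. And the balance between the two bonds? The synchronicity at the Z-alkene transition state, 0.77, is larger than that at the E-alkene transition state, 0.71.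

What of the two sides of the reaction as a whole? The reaction energy in electronic energy between the separate, relaxed molecules of the two sides at ωB97M-V/def2-TZVP//B3LYP-D3(BJ)/def2-SVP in the gas phase on the E-alkene path, 12.0 kcal/mol, and that on the Z-alkene path, 11.7 kcal/mol, are about the same. And if you stay with the method behind the geometries? There, the barrier in electronic energy above the reactant at its lowest located minimum at B3LYP-D3(BJ)/def2-SVP in the gas phase on the E-alkene path, 12.2 kcal/mol, is lower than that on the Z-alkene path, 17.1 kcal/mol.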